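`FC(F)(F)[C:7]#[N+:3][O-:9].C1CC[C:6](=[S:1])CC1`

Question: how far does the barrier of this step differ from level to level when every level uses the same set of optimised structures?

A trifluoromethyl group sits on C7, which carries a triple bond to N3; N3 bears a positive formal charge, and O9, bonded to it, bears a negative one. In the other partner, C6 is a member of a six-membered carbon ring and carries S1 through a double bond. The step runs as `FC(F)(F)[C:7]#[N+:3][O-:9].C1CC[C:6](=[S:1])CC1>>FC(F)(F)[C:7]1=[N:3][O:9][C:6]2(CCCCC2)[S:1]1`. The two new bonds are C7-S1 and O9-C6, S1-C6 drops to a single bond, and C7-N3 is drawn double on the right. The step drawn here, read from left to right, is a 1,3-dipolar cycloaddition of a nitrile oxide to a thiocarbonyl group. At the saddle point the reacting atoms form a ring of five atoms. The saddle point and the minima on both sides were optimised at B3LYP-D3(BJ)/def2-SVP, and every other level is a single point on those geometries.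

What does each of the other levels do to the barrier, what barrier does each one give, and what does the whole step come to? Unless something else is named, barriers are counted from the separated molecules and given in electronic energy, in the gas phase, at B3LYP-D3(BJ)/def2-SVP.

The first single point takes another functional and another basis set. Going from B3LYP-D3(BJ)/def2-SVP to M06-2X/6-31G(d)//B3LYP-D3(BJ)/def2-SVP, in electronic energy in the gas phase, raises the barrier, counted from the separated molecules, by 4.3 kcal/mol. A further pairing of functional and basis set comes next. Going from B3LYP-D3(BJ)/def2-SVP to PBE0-D3(BJ)/def2-TZVP//B3LYP-D3(BJ)/def2-SVP, in electronic energy in the gas phase, raises the barrier, counted from the separated molecules, by 2.3 kcal/mol. The third keeps the basis set of the geometry's own level and takes another functional. Going from B3LYP-D3(BJ)/def2-SVP to ωB97X-D/def2-SVP//B3LYP-D3(BJ)/def2-SVP, in electronic energy in the gas phase, raises the barrier, counted from the separated molecules, by 4.4 kcal/mol. The fourth keeps that functional and takes another basis set. Going from B3LYP-D3(BJ)/def2-SVP to ωB97X-D/def2-TZVP//B3LYP-D3(BJ)/def2-SVP, in electronic energy in the gas phase, raises the barrier, counted from the separated molecules, by 7.0 kcal/mol.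

Now the barriers themselves, in the same sequence of levels. The barrier in electronic energy above the separated molecules in the gas phase, always with the saddle point and the minima on both sides as optimised at B3LYP-D3(BJ)/def2-SVP, comes to 4.0 kcal/mol at B3LYP-D3(BJ)/def2-SVP, 8.3 kcal/mol at M06-2X/6-31G(d), 6.3 kcal/mol at PBE0-D3(BJ)/def2-TZVP, 8.4 kcal/mol at ωB97X-D/def2-SVP and 11.0 kcal/mol at ωB97X-D/def2-TZVP.

The same structures also serve for the whole step, from the two reactants to `FC(F)(F)C1=NOC2(CCCCC2)S1`. The series opens with a reaction energy that comes to -46.0 kcal/mol in electronic energy between the separate, relaxed molecules of the two sides at B3LYP-D3(BJ)/def2-SVP in the gas phase. It continues with a reaction energy that comes to -56.1 kcal/mol in electronic energy between the separate, relaxed molecules of the two sides at M06-2X/6-31G(d)//B3LYP-D3(BJ)/def2-SVP in the gas phase and a reaction energy that comes to -50.7 kcal/mol in electronic energy between the separate, relaxed molecules of the two sides at PBE0-D3(BJ)/def2-TZVP//B3LYP-D3(BJ)/def2-SVP in the gas phase. It closes with a reaction energy that comes to -50.0 kcal/mol in electronic energy between the separate, relaxed molecules of the two sides at ωB97X-D/def2-SVP//B3LYP-D3(BJ)/def2-SVP in the gas phase and a reaction energy that comes to -47.6 kcal/mol in electronic energy between the separate, relaxed molecules of the two sides at ωB97X-D/def2-TZVP//B3LYP-D3(BJ)/def2-SVP in the gas phase.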